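`Clc1ccc(-c2n[nH]c(C3CC[N:4]([CH:6]4[CH2:3][CH2:1][O:2][CH2:7][CH2:5]4)CC3)c2-c2ccncn2)cc1`

The part that moves is the saturated oxygen ring at the end of this molecule, the loop C1-C3-C6-C5-C7-O2, and everything else hangs from it through a single nitrogen: `Clc1ccc(-c2n[nH]c(C3CC[N:4]([CH:6]4[CH2:3][CH2:1][O:2][CH2:7][CH2:5]4)CC3)c2-c2ccncn2)cc1`. The motion is a tetrahydropyran ring leaving its chair.

Let me read the ring atom by atom. O2 is bonded to C1 and C7 and sits across the ring from C6. C3 and C5 flank C6, and they carry hydrogens and nothing else, as do C1 and C7. C6 is the one ring atom with a substituent, and that substituent is N4, the nitrogen of a piperidine ring. Across that piperidine from N4, one carbon holds a pyrazole whose ring nitrogen bears a hydrogen. The pyrazole in turn holds a chlorophenyl group on one carbon and a pyrimidine on the neighbouring carbon. That whole aromatic assembly is tied to the moving ring by the N4-C6 bond alone, and the piperidine is a bystander in this motion.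

The drawing leaves several things open. Is N4 axial or equatorial on C6 at the start? What shape does the ring reach at the far end? How much pucker does it carry at each stage? And what does the trip cost in energy, going out and coming home?

Shape first. The chair is the one in which N4 on C6 is axial. The two minima are a chair and a twist-boat. In the chair the total pucker of the ring is 0.58 Å, at the top of the barrier 0.64 Å, in the twist-boat 0.78 Å.

Now the energies. The medium is the gas phase, the energy electronic, the zero the starting minimum. OrbMol v2 is a neural network potential trained on ωB97M-V/def2-TZVPD energies and forces; only one starting conformer was followed. Leaving the chair, the ring makes a climb of 9.7 kcal/mol to the saddle point. The second minimum sits 6.9 kcal/mol above the first. The twist-boat then faces a barrier of 2.8 kcal/mol for the way back. This is the first leg of a ring inversion; the way on to the other chair was not computed.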